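`CCC[C:9]#[N+:4][N-:1]/[C:3](C)=[N:6]/C1CC1`

C9-N6 is the bond I have to make, and everything starts from this drawing: `CCC[C:9]#[N+:4][N-:1]/[C:3](C)=[N:6]/C1CC1>>CCC[c:9]1[n:4][n:1][c:3](C)[n:6]1C1CC1`. The step drawn here, read from left to right, is a ring closure of an N-imidoyl nitrile imine to a 4H-1,2,4-triazole. I read the left side atom by atom. C9 carries the propyl chain and stands in a triple bond to N4. N4 bears a formal positive charge, and N1 bears a formal negative one. C3 carries the methyl group and stands in a double bond to N6. N6 carries the cyclopropyl group. C9 and N6 already belong to one chain, with N4, N1 and C3 between them, so no second molecule takes part.

Now the right side. C9, N4, N1, C3 and N6 make up a five-membered ring. I write that ring with alternating bonds and draw up the ledger. C9-N6 forms. No bond breaks outright. C3-N6 drops to a single bond. N1-C3 rises to a double bond. C9-N4 gives up its triple bond and stays in the ring as a double bond.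

That leaves me with questions. How close are C9 and N6 at the transition state? How far has the new bond come there? Where do the other three bonds stand? Does N6 pass electrons to C9 on the way? How high is the climb, and where does the step end?

I take the geometry now. The transition state shows a C9-N6 distance of 2.45 Å at the transition state, and the product has a C9-N6 distance of 1.39 Å at the product end of the path.

Distance alone leaves the bonding open, so I turn to bond orders. A word on terms: by bond order is meant the Wiberg bond order in the IAO basis, by charge the IAO charge, at B3LYP-D3(BJ)/def2-SVP. The transition state has C9-N6 with a bond order of 0.20 at the transition state, and C9-N6 has covered 12% of the way to its product bond order. The other three stand as follows: C9-N4 with a bond order of 2.22, N1-C3 with a bond order of 1.16 and C3-N6 with a bond order of 1.68. This is an early transition state.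

Next, the electrons. For C9 I find a charge of 0.06 e on C9 at the reactant end of the path and a charge of 0.11 e on C9 at the transition state. For N6 I find a charge of -0.37 e on N6 at the reactant end of the path and a charge of -0.35 e on N6 at the transition state.

Does anything sit on the path between its two ends? The path has a single stage.

Now the height. Unless the sentence names something else, read every energy as electronic energy with zero-point energy at ωB97M-V/def2-TZVP on geometries from B3LYP-D3(BJ)/def2-SVP in the gas phase and every barrier as measured from the minimum at the reactant end of the path. The climb comes out as a barrier of 4.0 kcal/mol in electronic energy with zero-point energy above the minimum at the reactant end of the path at ωB97M-V/def2-TZVP//B3LYP-D3(BJ)/def2-SVP in the gas phase. The step ends with a reaction energy of -54.3 kcal/mol in electronic energy with zero-point energy between the minima at the two ends of the path at ωB97M-V/def2-TZVP//B3LYP-D3(BJ)/def2-SVP in the gas phase.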